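`CC(C)/[CH:2]=[S+:1]/[O-:5].FC(F)(F)[C:6]#[CH:9]>>CC(C)[C@H:2]1[S:1][O:5][CH:9]=[C:6]1C(F)(F)F`

`C1CC(/[CH:2]=[S+:1]/[O-:5])C1.FC(F)(F)[C:6]#[CH:9]>>FC(F)(F)[C:6]1=[CH:9][O:5][S:1][C@H:2]1C1CCC1`

Each of the two reactions drawn here, read from left to right, is a 1,3-dipolar cycloaddition of a sulfine (a thiocarbonyl oxide) to an alkyne.

In both reactions the alkyne is the same molecule, `[CH:9]#[C:6]C(F)(F)F`: C6 carries a trifluoromethyl group, C9 carries a hydrogen, and a triple bond joins the two carbons. The sulfine unit is also common to both, with C2 doubly bonded to S1, a formal positive charge on S1, and a formal negative charge on O5, which is singly bonded to S1. Two bonds form, C2-C6 and O5-C9, and none breaks as drawn. C2-S1 drops to a single bond, and C6-C9 drops from a triple to a double bond. The one group that is changed sits directly on C2, an atom that gains a bond: the isopropyl member carries an isopropyl group there, `CC(C)/[CH:2]=[S+:1]/[O-:5]`, and the cyclobutyl member carries a cyclobutyl group, joined through one carbon of its four-membered ring, `[O-:5]/[S+:1]=[CH:2]/C1CCC1`. Each product is an uncharged five-membered ring of C2, S1, O5, C9 and C6, with the trifluoromethyl group on C6 and the changed group on C2, which is drawn as a stereocentre bearing one hydrogen.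

The numbers compared are barriers at B3LYP-D3(BJ)/def2-SVP in the gas phase; two barriers that lie 1.0 kcal/mol or less apart count as too close to call; the two barriers have the same kind of zero: the separated molecules; the geometries come from B3LYP-D3(BJ)/def2-SVP for both kinds of energy, the harmonic frequencies from the same level; a free energy here means 298.15 K and an ideal gas at 1 atm for every molecule; at the saddle point the two molecules move as one: of two molecules' translation and rotation only one molecule's is left, and the free energy counts that loss where the electronic energy does not.

The isopropyl member comes to a barrier of 5.0 kcal/mol in electronic energy, the cyclobutyl member to one of 6.2 kcal/mol; between the two lies a gap of 1.2 kcal/mol, the isopropyl member being the lower.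

In free energy the calculation gives 18.6 kcal/mol for the isopropyl member and 19.6 kcal/mol for the cyclobutyl member: the two lie 1.0 kcal/mol apart, too close to call.

The change from electronic energy to free energy moves the isopropyl member's barrier by +13.6 kcal/mol and the cyclobutyl member's by +13.4 kcal/mol; the gap between the two, counted as the cyclobutyl member's barrier less the isopropyl member's, changes from +1.2 kcal/mol to +1.0 kcal/mol, by 0.2 kcal/mol.

Across 562 counted pairs of 457 reactions in this class, the sizes of the moves have these medians: 13.5 kcal/mol for a barrier, 0.4 kcal/mol for a gap; for eight of ten gaps the move is 0.7 kcal/mol or less; of the 276 pairs whose gap is called in electronic energy, the order in free energy is the same in 221, the reverse in none and too close to call in 55; this pair is one of those counted.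

With a further pair of the class in view, the gap in electronic energy stands for the gap in free energy, give or take 0.7 kcal/mol in eight cases of ten; the barriers themselves move at least twice as far: 13.5 kcal/mol in the median against 0.4 kcal/mol; these numbers are on the change of the kind of energy alone, not on how true the harmonic treatment is.

This pair's gap moves by 0.2 kcal/mol, within the allowance of 0.7 kcal/mol; the pair's order, called in electronic energy, comes too close to call in free energy.

How often such an estimate holds was counted on some computed cases of the class; for further cases it may hold less often.

A basis as small as def2-SVP describes oxidised sulfur poorly. With the geometries unchanged, a better level, ωB97M-V/def2-TZVP, gives electronic barriers of 16.2 kcal/mol for the isopropyl member and 17.5 kcal/mol for the cyclobutyl member.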